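`C[Si](C)(C)[C:2]1=[C:4](C)[C:7](=O)[C:8](=[O:5])[O:1]1`

I start with the ring as drawn. It has five members. C2 carries the trimethylsilyl group. C4 carries a methyl group. C7 is a ketone carbon. C8 is a carbonyl carbon with O5 on it, and it sits between C7 and the ring oxygen O1. I write the step down: `C[Si](C)(C)[C:2]1=[C:4](C)[C:7](=O)[C:8](=[O:5])[O:1]1>>C[Si](C)(C)[C:2]([C:4](C)=[C:7]=O)=[O:1].[C-:8]#[O+:5]`. As drawn, from left to right, this step is a loss of carbon monoxide from a furan-2,3-dione to an alpha-oxoketene.

Now I read the changes off the drawing. O1-C8 breaks. C8-C7 breaks. So two bonds go, both at C8, and C8 leaves with O5. O1-C2 rises to a double bond. C7-C4 rises to a double bond. C4-C2 drops to a single bond. C8-O5 rises to a triple bond. The silicon stays on C2.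

What comes next, from the structures alone? The forecaster reasoned that the two bonds at C8 would be unequal. It argued that C8-C7 would be the weaker bond because it links two carbonyl carbons. It reasoned that a lone pair on O1 would feed into C8 and hold O1-C8 in place for longer. So C8-C7 should stretch ahead of O1-C8. The forecaster judged the barrier by the cost of breaking a carbon-carbon single bond in the ring while the pi system reorganises. It pictured the transition state near the middle of the path. It concluded that the path would run in two stages.

I go to the calculation now. The level is B3LYP-D3(BJ)/def2-SVP in the gas phase and the energies are given in electronic energy, unless something else is named; a barrier is counted from the minimum at the reactant end of the path. By bond order is meant the Wiberg bond order in the IAO basis.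

I watch O1-C8 and C8-C7 along the path. 24% into the stretch of the path in which the bonds change, the electronic energy at B3LYP-D3(BJ)/def2-SVP in the gas phase stands at 25.5 kcal/mol above the minimum at the reactant end of the path; O1-C8 is 1.78 Å long (bond order 0.55), C8-C7 is 1.82 Å long (0.67).

Where does the transition state lie? The transition state comes at 53% of the stretch of the path in which the bonds change.

I read the same two bonds there. 53% into the stretch of the path in which the bonds change, the electronic energy at B3LYP-D3(BJ)/def2-SVP in the gas phase stands at 34.9 kcal/mol above the minimum at the reactant end of the path; O1-C8 is 2.11 Å long (bond order 0.23), C8-C7 is 2.18 Å long (0.29). The point at 53% of that stretch is not the path's end: its energy stands 9.5 kcal/mol above the minimum at the product end of the path. The step as a whole has a 25.4 kcal/mol reaction energy in electronic energy between the minima at the two ends of the path at B3LYP-D3(BJ)/def2-SVP in the gas phase.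

How high is the barrier? The calculation gives a 34.9 kcal/mol barrier in electronic energy above the minimum at the reactant end of the path at B3LYP-D3(BJ)/def2-SVP in the gas phase. Beside it stands a 35.4 kcal/mol barrier in electronic energy above the minimum at the reactant end of the path at ωB97M-V/def2-TZVP//B3LYP-D3(BJ)/def2-SVP in the gas phase. On the height, the blind forecast of 33.0 kcal/mol for the barrier in electronic energy above the minimum at the reactant end of the path at B3LYP-D3(BJ)/def2-SVP in the gas phase lies 1.9 kcal/mol under the calculated value and counts as a hit. The blind forecast that the transition state would be central does not hold: judged by how far the bond changes have come, the transition state is late. Turning to C8-C7 and O1-C8, the forecast that C8-C7 would change before O1-C8 along the path has the numbers leaning against it: the bond orders put O1-C8 ahead, though the lead is not wide enough on every measure for a firm call. The forecast that the path would run in two stages does not hold: along the path the bonds change in one stage.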